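Let us put on the board what the forecaster could see, and what not. It had the drawn reactant, `C[CH:2](O[C:5](=O)[OH:9])[CH:3]=O`, and the two drawn products, `C[CH:2]1O[C:5]1=O` and `O=[CH:3][OH:9]`. It knew which bonds change. It had no geometry of the saddle point and no energy.

We read the drawings ourselves for a moment. In the reactant C2 carries a methyl group, the formyl carbon C3 and an oxygen that ties it to C5. C5 in turn carries a carbonyl oxygen and the hydroxyl oxygen O9. Between the drawings C2-C5 forms and C3-O9 forms, while C2-C3 breaks and C5-O9 breaks. One product is a three-membered ring made of C2, C5 and the bridging oxygen. The other product holds C3 and O9. The reacting atoms C2, C3, O9 and C5 form a ring of four atoms at the transition state.

Now the reasoning from the structures alone. The forecaster reasoned that a four-centre exchange of this kind is electronically unfavourable and geometrically cramped, so the barrier should be very high. It thought that no hydrogen transfer would ease the exchange. The forecaster pictured the hydroxyl oxygen attacking the aldehyde carbon, so C3-O9 should be mostly formed at the saddle point and somewhat above a normal single bond in length. It reasoned that C5 would take on acylium-like character, and that C5-O9 should therefore be substantially broken there. The forecaster argued that the formyl group could accept the oxygen at its carbonyl carbon, which should keep the barrier under that of a pure alkyl exchange. The forecaster judged that the small ring in the product would cost much energy, so the transition state should be late.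

Bond orders (Wiberg, IAO basis) and IAO charges are ours, at B3LYP-D3(BJ)/def2-SVP on the geometries of the RGD1 data set. The saddle point and the energies are that set's own: electronic energies at B3LYP-D3/TZVP in the gas phase, each side as the set optimised it, each molecule on its own. The set assigned the saddle point to this reaction with a trained classifier, and it reports no path followed from it at a DFT level.

We begin with the geometry of the four-membered arrangement, and with the bond to the formyl carbon. The optimised saddle point has a C3-O9 distance of 1.62 Å at the transition state. For this forming bond, the forecast of 1.50 Å for C3-O9 is 0.12 Å shorter than the calculated value and counts as a hit. Next to it on the board stands the bond from the same oxygen to C5, where we find a C5-O9 distance of 1.73 Å. The forecast of 2.00 Å for C5-O9 is 0.27 Å longer than the calculated value. The two carbon-carbon contacts complete the ring, with a C2-C5 distance of 1.79 Å and a C2-C3 distance of 2.20 Å.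

How far has each bond come in bond order? For the two bonds at O9 we write that C3-O9 has made 55% of its change in bond order, and C5-O9 has made 56% of its change in bond order. For the two bonds at C2 we write that C2-C5 has made 44% of its change in bond order, and C2-C3 has made 68% of its change in bond order. At the transition state, C2-C3 is further along than C2-C5. Over the whole ring, on average the four forming and breaking bonds stand at 56% of their change in bond order at the transition state. On where the saddle point stands between the two sides, the blind forecast that the transition state would be late does not hold: this is a central transition state.

That leaves the energies. Between the reactant and the two products the calculation finds a reaction energy of 35.6 kcal/mol. For the back reaction there is a 59.0 kcal/mol reverse barrier above the separate products. In the forward direction the saddle point has a barrier above the reactant that comes to 94.6 kcal/mol. On this height, the blind forecast of 88.0 kcal/mol for the barrier lies 6.6 kcal/mol under the calculated value.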